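Take the two structures one at a time, and keep your eye on the labels, all of you. In the azide `CC(C)[N:5]=[N+:2]=[N-:8]` the chain of nitrogens runs N5, N2, N8. N5 carries an isopropyl group, N2 in the middle bears the formal plus charge, and N8 at the end of the chain bears the formal minus charge and has no substituent. In the alkene `C[C:1](C(=O)C(F)(F)F)=[CH2:7]` you see a double bond between C1 and C7. C7 is a bare methylene end. C1 carries two groups: a methyl group and a trifluoroacetyl group, that is, a carbonyl group with a trifluoromethyl group on it. Both substituents of the alkene sit on C1, and the substituent of the azide sits on N5.

Now put the two side by side: `CC(C)[N:5]=[N+:2]=[N-:8].C[C:1](C(=O)C(F)(F)F)=[CH2:7]>>CC(C)[N:5]1[N:2]=[N:8][C@:1](C)(C(=O)C(F)(F)F)[CH2:7]1`.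

As drawn, from left to right, this step is a 1,3-dipolar cycloaddition of an azide to an alkene.

Read the bonds off the drawing. Two bonds form: N5-C7 and N8-C1. C7-C1 drops to a single bond, and N5-N2 drops to a single bond. The product `CC(C)[N:5]1[CH2:7][C@@:1](C)(C(=O)C(F)(F)F)[N:8]=[N:2]1` holds a ring of five atoms. In that ring you can trace C7 between N5 and C1, with the isopropyl group on N5 and the methyl and trifluoroacetyl groups on C1.

You need two conventions for the numbers. The level is B3LYP-D3(BJ)/def2-SVP in the gas phase, the energies are given in electronic energy and a barrier is counted from the complex of the two partners, unless something else is named. Also, by bond order is meant the Wiberg bond order in the IAO basis. The path runs in one stage.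

Put your eye on the two gaps, N5-C7 and N8-C1.

The point at 2% of the stretch of the path in which the bonds change has an electronic energy at B3LYP-D3(BJ)/def2-SVP in the gas phase of 6.3 kcal/mol above the complex of the two partners, with 2.43 Å for N5-C7 (bond order 0.09), 2.79 Å for N8-C1 (0.03).

Where does the transition state lie? The transition state comes at 44% of the stretch of the path in which the bonds change.

How high does the path climb to get there? The calculation gives a 14.7 kcal/mol barrier at B3LYP-D3(BJ)/def2-SVP in the gas phase, in electronic energy, above the complex of the two partners. Next to that figure stands an 18.9 kcal/mol barrier at ωB97M-V/def2-TZVP//B3LYP-D3(BJ)/def2-SVP in the gas phase, in electronic energy, above the complex of the two partners.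

How far have the two forming bonds come at that point? The two forming bonds have made 35% of their change in bond order at the transition state, on average: by that measure (under 40% early, over 60% late) it is early; where it lies on the way, in per cent of the stretch, is another measure.

At this saddle point the non-reacting carbonyl group on C1 is s-trans: its oxygen stands on the side of its bond to C1 away from the double bond C7-C1.

Now look again at N5-C7 and N8-C1.

The point at 98% of the stretch of the path in which the bonds change has an electronic energy at B3LYP-D3(BJ)/def2-SVP in the gas phase of 12.2 kcal/mol below the complex of the two partners, with 1.50 Å for N5-C7 (bond order 0.94), 1.66 Å for N8-C1 (0.84).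

From the point at 98% of that stretch the energy has 4.6 kcal/mol yet to fall to the minimum at the product end of the path. The step as a whole has a -16.8 kcal/mol reaction energy at B3LYP-D3(BJ)/def2-SVP in the gas phase, in electronic energy, between the minima at the two ends of the path.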